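What is the barrier of the step `c1c2ncn(c2[n:8]cc1)[C@H](CCCCCC)[C@H](C)O.Fc1ccc(cc1)[CH2:2][Br:5]>>n1([C@H](CCCCCC)[C@H](C)O)c2c(nc1)ccc[n+:8]2[CH2:2]c1ccc(cc1)F.[Br-:5]`, and which numbers can be quoted for its one saddle point? N8 is a ring nitrogen that carries no substituent. Its two ring neighbours are an unsubstituted carbon and a fusion carbon, and that fusion carbon is bonded to the ring nitrogen bearing the branched alkyl chain with its hydroxyl group. C2 is a methylene carbon flanked by Br5 and a benzene ring with fluorine in the para position. Between the two sides N8-C2 forms and C2-Br5 breaks; in the product N8 carries a positive formal charge and Br5 is bromide. The drawing shows a halide displacement at carbon by a pyridine-type nitrogen.

How high is the saddle point above the reactants? In which kind of energy, and counted from where? For the number to begin with, barriers start from the separate molecules, in gas-phase electronic energy, save where noted. The coordinates and energies are those of OrbMol v2, a neural network potential. The step has a barrier of 21.6 kcal/mol above the separate molecules, in electronic energy. The path was followed from one starting conformer.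

What does the kind of energy do to that number? The next kind on hand is free energy. The treatment of low modes after Grimme gives each vibration an entropy between that of a harmonic oscillator and that of a free rotor, the softer the vibration the closer to the rotor, while zero-point energy and enthalpy stay harmonic. The barrier measured from the separated molecules goes up by 15.4 kcal/mol as free energy (low modes after Grimme, at 298 K and 1 atm) is used instead of electronic energy. The step then has a barrier of 37.0 kcal/mol above the separate molecules, in free energy.

And the zero? Two partners offer two counts: the separate molecules, or the pair that the two form. Where does the barrier stand when the count moves from the first to the second? The electronic barrier is 12.1 kcal/mol higher from the partners' complex than from the isolated molecules. The saddle point stands at a barrier of 33.7 kcal/mol above the complex of both partners, in electronic energy. Beside it stands a barrier of 34.2 kcal/mol above the complex of the two partners, in free energy. The potential was fitted to ωB97M-V with def2-TZVPD.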